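`C[Si](C)(C)C/[CH:5]=[CH:8]\[CH2:7][O:2][C:9]#[N:4]>>C[Si](C)(C)C[C@H:5]([CH:8]=[CH2:7])[N:4]=[C:9]=[O:2]`

`CC(C)O/[CH:5]=[CH:8]\[CH2:7][O:2][C:9]#[N:4]>>CC(C)O[C@@H:5]([CH:8]=[CH2:7])[N:4]=[C:9]=[O:2]`

As drawn, from left to right, either reaction is a [3,3]-sigmatropic rearrangement of an allylic cyanate or thiocyanate to an isocyanate or isothiocyanate.

A single group on C5 differs between the two structures: the (trimethylsilyl)methyl member carries a (trimethylsilyl)methyl group there, and the isopropoxy member carries an isopropoxy group. In the (trimethylsilyl)methyl member, a methylene carbon links C5 to a silicon atom with three methyl groups; in the isopropoxy member, an oxygen atom links C5 to the methine carbon of an isopropyl unit. The remaining chain is identical in both reactants. C5 is double-bonded to C8, C8 is bonded to the methylene carbon C7, C7 is bonded to O2, and O2 is bonded to the cyano carbon C9, which is triple-bonded to N4. In both reactions, N4-C5 forms and O2-C7 breaks. C7-C8 rises to a double bond, C8-C5 drops to a single bond, C9-O2 rises to a double bond, and N4-C9 drops to a double bond. At the transition state, the reacting atoms form a ring of six atoms. The changed group therefore sits directly on a reacting atom, one that gains a bond to N4. Each product is an isocyanate whose nitrogen N4 is attached to C5, and C5 also bears the changed group, a hydrogen and a vinyl group made up of C8 and C7.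

Either member's barrier starts from the reactant at its lowest located minimum; all barriers here come from one level, B3LYP-D3(BJ)/def2-SVP, in the gas phase; both kinds of energy rest on the geometries computed at B3LYP-D3(BJ)/def2-SVP, and the harmonic frequencies are computed there too; at 1.0 kcal/mol or less a gap counts as too close to call; the free energies are for 298.15 K, each molecule taken as an ideal gas at 1 atm. The (trimethylsilyl)methyl member comes to a barrier of 14.4 kcal/mol in electronic energy, the isopropoxy member to one of 9.3 kcal/mol; the gap is 5.1 kcal/mol, and the lower barrier is the isopropoxy member's. In free energy one finds a barrier of 13.0 kcal/mol for the (trimethylsilyl)methyl member and of 8.7 kcal/mol for the isopropoxy member, a gap of 4.3 kcal/mol with the isopropoxy member as the lower. The change from electronic energy to free energy moves the (trimethylsilyl)methyl member's barrier by -1.4 kcal/mol and the isopropoxy member's by -0.6 kcal/mol: the gap (the isopropoxy member's barrier less the (trimethylsilyl)methyl member's) goes from -5.1 kcal/mol to -4.3 kcal/mol and so moves by 0.8 kcal/mol. For the 206 pairs counted in this class, which 148 reactions make up, the median size of a barrier's move is 0.6 kcal/mol, that of a gap's move 0.4 kcal/mol; 1.1 kcal/mol or less is the move of eight gaps in ten; the order that is called in electronic energy, in 141 pairs, stands in free energy in 125, is turned round in none and is too close to call in 16; this pair is one of those counted. If a further pair of this class is in question, the gap in electronic energy stands for the gap in free energy, give or take 1.1 kcal/mol in eight cases of ten; against a gap's 0.4 kcal/mol, a barrier's own median move is 0.6 kcal/mol: more, but not twice as much; how true the harmonic treatment is lies outside these numbers. With 0.8 kcal/mol, the move of this pair's gap lies within the allowance of 1.1 kcal/mol; the pair's order holds: the isopropoxy member has the lower barrier in electronic energy and in free energy.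

How often such an estimate holds was counted on some computed cases of the class; for further cases it may hold less often.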